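A: Start with what is drawn. The reactant `C1CC1[CH2:6][O:4][CH2:9][CH3:7]` is an ether. On one side of O4 sits C6, which carries H6 and a cyclopropyl ring of three carbons. On the other side sits an ethyl group, C9 bonded to O4 and then the methyl carbon C7 with H7.

B: And the products?

A: Three of them: `[CH2:7]=[CH2:9]`, `[H][H]` and `[O:4]=[CH:6]C1CC1`. H7-H6 forms. C7-H7 breaks, C9-O4 breaks and C6-H6 breaks. C7-C9 rises to a double bond, and O4-C6 rises to a double bond as well. The reacting atoms close a ring of six atoms at the transition state. The cyclopropyl ring is the same on both sides of the arrow.

B: What would one say from the structures alone?

A: The forecaster reasoned that nothing on the ethyl side would help H7 off its methyl carbon. It thought that joining two carbon-bound hydrogens would cost a great deal before any new double bond could pay back. The forecaster expected a very tall barrier for that reason.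

B: And the sequence of events?

A: The forecaster expected the light hydrogens to move first, so that H7-H6 would change before C9-O4. It pictured the carbon-oxygen bond as only stretched at the saddle point, and it expected that bond to give way afterwards. The forecaster concluded that the path would run in two stages through one transition state. It judged that the saddle point should sit centrally on the path.

B: Then walk the path. What are the conventions?

A: For the energies, the level is B3LYP-D3(BJ)/def2-SVP in the gas phase and the energies are given in electronic energy, unless something else is named; a barrier is counted from the minimum at the reactant end of the path. For the bonds, bond orders are Wiberg bond orders in the IAO basis.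

B: Pick a point on the way up. Where do the two hydrogens and the ether bond stand there?

A: The four bonds that form or break are the ones to watch: at 24% of the stretch of the path in which the bonds change the electronic energy at B3LYP-D3(BJ)/def2-SVP in the gas phase is 46.8 kcal/mol above the minimum at the reactant end of the path, with H7-H6 at 1.45 Å (bond order 0.04), C7-H7 at 1.11 Å (0.87), C9-O4 at 1.96 Å (0.75), C6-H6 at 1.12 Å (0.88).

B: Next I want the top of the profile, with the same four bonds.

A: At the summit, at 55% of that stretch the energy is 71.9 kcal/mol, with H7-H6 at 0.94 Å (bond order 0.47), C7-H7 at 1.45 Å (0.39), C9-O4 at 2.11 Å (0.32), C6-H6 at 1.49 Å (0.37). C9-O4 is further broken here than the forecaster had pictured.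

B: So that is the saddle point. How does its position rank?

A: On the location: the blind forecast that the transition state would be central holds: judged by how far the bond changes have come, the transition state is central.

B: The two bonds from carbon to hydrogen look like a pair. Is there a statement on them?

A: Yes, along the path C6-H6 and C7-H7 change together.

B: And the hydrogen-hydrogen bond against the ether bond?

A: The blind forecast that H7-H6 would change before C9-O4 along the path has the numbers leaning against it: they put C9-O4 ahead, though not by enough on every measure for a firm call.

B: How many stages does the profile have?

A: As to the form of the path, the forecast that the path would run in two stages does not hold: the path has a single stage.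

B: Now the height itself.

A: The climb comes out as a barrier of 71.9 kcal/mol in electronic energy above the minimum at the reactant end of the path at B3LYP-D3(BJ)/def2-SVP in the gas phase. A second energy evaluation on the same geometries yields a barrier of 78.9 kcal/mol in electronic energy above the minimum at the reactant end of the path at ωB97M-V/def2-TZVP//B3LYP-D3(BJ)/def2-SVP in the gas phase.

B: And the number proposed beforehand?

A: Concerning the height, the blind forecast of 78.0 kcal/mol for the barrier in electronic energy above the minimum at the reactant end of the path at B3LYP-D3(BJ)/def2-SVP in the gas phase was 6.1 kcal/mol too high.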